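Beside the reacting atoms of `[H]/N=C\[N:5](C)[O:4][CH:6]=C>>[H]/N=C\[N+:5](C)([O-:4])[CH:6]=C` stand a methyl group and an imine carbon, both on N5, and a terminal methylene, double-bonded to C6. This step is classed by the bonds that change in it: a carbon-nitrogen bond forms and a carbon-oxygen bond breaks; the other members are steps that start from one molecule, taken from two public data sets and computed anew, that share this pattern. For the class it counts which bonds change and which of them share an atom, nothing else in the molecule; no member has more than 10 non-hydrogen atoms.

The reactant is an open chain built around a single bond between nitrogen and oxygen. The imine carbon on N5 bears one hydrogen and is double-bonded to a second nitrogen, which carries a hydrogen of its own. N5 is a neutral, three-connected nitrogen whose third substituent is O4. O4 is a neutral, two-connected oxygen bridging N5 and C6. C6 bears one hydrogen, and with the methylene it makes up a vinyl group, attached to the rest of the molecule through O4 alone. The two bonds that change share C6: C6-O4 breaks and N5-C6 forms, with the vinyl group passing from oxygen to the neighbouring nitrogen. In the product, N5 bears four substituents and a formal positive charge, while O4, bonded to N5 alone, bears a formal negative charge.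

The geometries come from B3LYP-D3(BJ)/def2-SVP; the barriers, electronic energies in the gas phase, count from the minimum at the reactant end of the path. -3.6 kcal/mol: by so much this step's barrier moves from B3LYP-D3(BJ)/def2-SVP, 62.2 kcal/mol, to ωB97M-V/def2-TZVP, 58.6 kcal/mol. Eight of ten of the 120 steps of its class computed alike show a move between -2.1 kcal/mol and +3.6 kcal/mol, with a median of -0.6 kcal/mol: this step lies under the lower end of that span. A median move of -0.6 kcal/mol is less than the scatter around it: the allowance counts for more than the median; for a next step computed alike expect the barrier at ωB97M-V/def2-TZVP within 4.2 kcal/mol of its barrier at B3LYP-D3(BJ)/def2-SVP plus the class's median: eight of ten or more of the counted steps lay inside. Taken as it is, this step's barrier at B3LYP-D3(BJ)/def2-SVP misses the one at ωB97M-V/def2-TZVP by 3.6 kcal/mol; once the median is added the distance is 3.0 kcal/mol (the sum: 61.6 kcal/mol): within the allowance; the allowance is the greater distance from the median to an end of the span, so a step past the end nearer the median may still lie within it. This step is one of the 120 steps counted.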